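`CC(C)Oc1ccc(-[c:6]2[n:9][n:1][n:3](C)[n:8]2)cc1`

Let me look at the drawing. The ring has five members: one carbon and four nitrogens. C6 carries the aryl ring, and that ring holds an isopropoxy group opposite the point of attachment. N3 carries the methyl group. N9 and N1 lie between C6 and N3, and neither bears a substituent. N8 closes the other side of the ring, bonded to both C6 and N3.

Here is the step: `CC(C)Oc1ccc(-[c:6]2[n:9][n:1][n:3](C)[n:8]2)cc1>>CC(C)Oc1ccc([C:6]#[N+:8][N-:3]C)cc1.[N:9]#[N:1]`.

As drawn, from left to right, this step is a loss of dinitrogen from a 2,5-disubstituted tetrazole to a nitrile imine.

I read off what has to go. C6-N9 breaks. N3-N1 breaks. N9 and N1 end up bonded only to each other, as `N#N`. What remains is `C[N-:3][N+:8]#[C:6]c1ccc(OC(C)C)cc1`, with the aryl ring on C6 and the methyl group on N3.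

Now the geometries. The saddle point and the minima on both sides were optimised at B3LYP-D3(BJ)/def2-SVP. Every other level here is a single point on those geometries. Two questions are open. How high is the barrier at each level? How far does each number differ from the one at the geometry's own level?

Unless something else is named, an energy here is an electronic energy at B3LYP-D3(BJ)/def2-SVP in the gas phase, and a barrier is counted from the minimum at the reactant end of the path.

I start at the geometry's own level, where the calculation has a barrier in electronic energy above the minimum at the reactant end of the path at B3LYP-D3(BJ)/def2-SVP in the gas phase that comes to 43.9 kcal/mol. Next I take the other basis set, with a barrier in electronic energy above the minimum at the reactant end of the path at B3LYP-D3(BJ)/6-31G(d)//B3LYP-D3(BJ)/def2-SVP in the gas phase that comes to 42.2 kcal/mol. One level remains, and it brings another functional. There I find a barrier in electronic energy above the minimum at the reactant end of the path at PBE0-D3(BJ)/def2-SVP//B3LYP-D3(BJ)/def2-SVP in the gas phase that comes to 52.9 kcal/mol.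

Now the other end of the path. The geometry's own level has a reaction energy in electronic energy between the minima at the two ends of the path at B3LYP-D3(BJ)/def2-SVP in the gas phase that comes to 24.8 kcal/mol. The other basis set brings a reaction energy in electronic energy between the minima at the two ends of the path at B3LYP-D3(BJ)/6-31G(d)//B3LYP-D3(BJ)/def2-SVP in the gas phase that comes to 25.0 kcal/mol. The remaining level gives a reaction energy in electronic energy between the minima at the two ends of the path at PBE0-D3(BJ)/def2-SVP//B3LYP-D3(BJ)/def2-SVP in the gas phase that comes to 35.5 kcal/mol.

Now the differences in the barrier, in the same order of levels. Set against B3LYP-D3(BJ)/def2-SVP, B3LYP-D3(BJ)/6-31G(d)//B3LYP-D3(BJ)/def2-SVP lowers the barrier, counted from the minimum at the reactant end of the path, by 1.7 kcal/mol, both in electronic energy in the gas phase. I take the remaining level in the same way. Set against B3LYP-D3(BJ)/def2-SVP, PBE0-D3(BJ)/def2-SVP//B3LYP-D3(BJ)/def2-SVP raises the barrier, counted from the minimum at the reactant end of the path, by 9.0 kcal/mol, both in electronic energy in the gas phase.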